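`C[C:7]#[N+:5][S-:2].C[C:1](C)=[CH:9]OC(F)(F)F>>C[C:7]1=[N:5][S:2][C@H:9](OC(F)(F)F)[C:1]1(C)C`

`C[C:7]#[N+:5][S-:2].C[C:1](C)=[CH:9]C=O>>C[C:7]1=[N:5][S:2][C@H:9](C=O)[C:1]1(C)C`

As drawn, from left to right, either reaction is a 1,3-dipolar cycloaddition of a nitrile sulfide to an alkene.

Same in both members: the nitrile sulfide, with a methyl group on C7, then C7, N5 and S2 in a row, a formal plus on N5 and a formal minus on S2. Same too is the frame of the alkene: C1 carries two methyl groups and is double-bonded to C9, and C9 carries one hydrogen. Two new bonds form, C7-C1 and S2-C9, so the two ends of the nitrile sulfide close onto the two alkene carbons. C1-C9 drops to a single bond. C7-N5 drops to a double bond, and the formal charges are gone in the drawn product.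

The one thing changed is the group on C9. The trifluoromethoxy member has a trifluoromethoxy group there, bound through its oxygen, with three fluorines on the carbon beyond it. The formyl member has a formyl group there, bound through its carbon, which carries a hydrogen and a double-bonded oxygen. Either group stands directly on a reacting atom: C9 is the atom that takes up the new bond to S2.

Each product is a five-membered ring with sulfur and nitrogen as neighbours and one carbon-nitrogen double bond. That carbon keeps its methyl group, the ring carbon next to it has two methyl groups, and the ring carbon bound to sulfur has a hydrogen and the varied group.

Gaps of 1.0 kcal/mol or less are left uncalled; every barrier below is an electronic energy at B3LYP-D3(BJ)/def2-SVP; one set of geometries, from the gas phase, serves both media; either member's barrier starts from the separated molecules.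

The trifluoromethoxy member comes to a barrier of 9.9 kcal/mol in the gas phase, the formyl member to one of 5.8 kcal/mol: the two lie 4.1 kcal/mol apart, and the formyl member has the lower barrier.

In a conductor-like polarizable continuum model of toluene the calculation gives 11.6 kcal/mol for the trifluoromethoxy member and 7.7 kcal/mol for the formyl member: the two lie 3.9 kcal/mol apart, and the formyl member has the lower barrier.

Between the gas phase and the conductor-like model of toluene the two barriers move by +1.7 kcal/mol (the trifluoromethoxy member) and +1.9 kcal/mol (the formyl member); the formyl member's barrier less the trifluoromethoxy member's makes a gap of -4.1 kcal/mol before the change and of -3.9 kcal/mol after, a move of 0.2 kcal/mol.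

For the 522 pairs counted in this class, which 364 reactions make up, the sizes of the moves have these medians: 1.5 kcal/mol for a barrier, 0.3 kcal/mol for a gap; for eight of ten gaps the move is 0.6 kcal/mol or less; 284 of the pairs have a gap that is called in the gas phase: in the conductor-like model of toluene the order is kept in 258 of these, turned round in none and too close to call in 26; this pair is among those counted.

If a further pair of this class is in question, the estimate of the gap in the conductor-like model of toluene is the gap in the gas phase, to within 0.6 kcal/mol in eight cases of ten; a single barrier is another matter: its median move, 1.5 kcal/mol, is at least twice the gap's, 0.3 kcal/mol; these numbers leave aside how near the continuum model comes to the truth.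

The gap of this pair moves by 0.2 kcal/mol, which lies within the 0.6 kcal/mol of eight in ten; the formyl member has the lower barrier in the gas phase and in the conductor-like model of toluene alike: the order holds.

How often such an estimate holds was counted on some computed cases of the class; for further cases it may hold less often.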